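In `CC(C)O[C@H:9]1[CH:2]=[CH:6][S:8]1` the isopropoxy group sits on C9 through its oxygen, and C9 also holds one hydrogen, with S8 and C2 as its ring neighbours. The other side of the arrow is `CC(C)O/[CH:9]=[CH:2]/[CH:6]=[S:8]`. As drawn, from left to right, this step is a four-electron ring opening of a 2H-thiete. The starting molecule is a four-membered ring of one sulfur and three carbons, with one carbon-carbon double bond in it. C9 is its one stereocentre as drawn. The product is an open chain, with an enol ether at one end and a thioaldehyde at the other. S8-C9 breaks, and no new pair of atoms is joined. C2-C9 rises to a double bond, S8-C6 rises to a double bond, and C6-C2 drops to a single bond. On the product side S8 is bonded to C6 alone, C6 and C2 each carry one hydrogen, and C9 is a doubly bonded carbon bearing the oxygen and one hydrogen. Both levels are run on one set of geometries, from B3LYP-D3(BJ)/def2-SVP; each reaction energy is taken between the reactant and the product, each at its lowest located minimum; electronic energies in the gas phase are used throughout. This step's reaction energy is -12.8 kcal/mol at M06-2X/def2-TZVP and -11.2 kcal/mol at ωB97M-V/def2-TZVP, a shift of +1.6 kcal/mol. In this class, with 106 steps counted, the median shift is +1.4 kcal/mol, with eight of ten between +0.6 kcal/mol and +2.1 kcal/mol; this step is among those counted and lies inside that span. Given a further step of the class, add 1.4 kcal/mol to the value at M06-2X/def2-TZVP, and the result estimates that step's reaction energy at ωB97M-V/def2-TZVP; 0.8 kcal/mol is the margin, that span's farthest reach from its median; the margin tells how well the one level can stand in for the other in this class, not how accurate either is; 0.8 kcal/mol of margin on a median of 1.4 kcal/mol is more than half: what carries to a further step is the direction of the shift more than its size. Worked on this step, -12.8 kcal/mol plus 1.4 kcal/mol makes -11.4 kcal/mol; at ωB97M-V/def2-TZVP the calculation gives -11.2 kcal/mol; the two values lie 0.2 kcal/mol apart, inside the margin; the rule aside, 1.6 kcal/mol separates the value at M06-2X/def2-TZVP from the value at ωB97M-V/def2-TZVP.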